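`C=[C:6]([OH:3])[O:4][CH:1]=O`

As drawn, the reactant is an ester of formic acid in which the oxygen O4 links the formyl carbon C1 to the enol carbon C6, and C6 also bears the hydroxyl oxygen O3 and a double bond to a methylene end: `C=[C:6]([OH:3])[O:4][CH:1]=O>>C=[C:6]=[O:4].O=[CH:1][OH:3]`. A class here gathers steps in which the same bonds change; in this step a carbon-oxygen bond forms, two carbon-oxygen bonds break and a carbon-oxygen single bond becomes a double bond; its fellow members are steps that start from one molecule, from two public data sets, recomputed here. Membership goes by the changing bonds and by which of them share an atom, not by what else the molecule bears; the largest member has 10 non-hydrogen atoms. C1 is a formyl carbon: besides O4 it carries one hydrogen and a doubly bonded oxygen. C6 carries no hydrogen, and its three neighbours are the methylene carbon, O3 and O4. O3 carries one hydrogen and has C6 as its only other neighbour. C1 and C6 each carry two oxygens, and O4 is the one they share. The drawn reactant is open-chain, and none of the three structures has a formal charge. In this step C1-O3 forms, C1-O4 breaks and C6-O3 breaks, and C6-O4 rises to a double bond. At the saddle point C1, O3, C6 and O4 form a ring of four atoms. The products are two molecules: ketene, in which C6 now bears O4 as a doubly bonded oxygen beside the methylene end, and formic acid, in which C1 now bears the hydroxyl group O3 in place of O4. One level throughout, B3LYP-D3(BJ)/def2-SVP, gas phase, geometries and harmonic frequencies included; in this class one molecule passes through the saddle point; each barrier is taken from the minimum at the reactant end of the path. At absolute zero the vibrations still hold energy, the zero-point energy; its change up to the saddle point corrects the electronic barrier. For this step the calculation gives 51.7 kcal/mol in electronic energy and 49.4 kcal/mol with zero-point energy: its correction is -2.3 kcal/mol. Four in five of 110 counted steps of the class show a correction from -3.4 kcal/mol to -1.6 kcal/mol, median -2.7 kcal/mol; this step's correction lies inside that range. With 2.7 kcal/mol taken off, the electronic barrier met the barrier with zero-point energy within 1.1 kcal/mol in at least four of five counted steps; the same serves for a further step of the class. 51.7 kcal/mol less 2.7 kcal/mol leaves 49.0 kcal/mol; computed: 49.4 kcal/mol; the gap, 0.4 kcal/mol, lies inside the margin.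

How often such an estimate holds was counted on some computed cases of the class; for further cases it may hold less often.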